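Here's the structure: `CCCCC1=N[C@:2](C)([CH:7]2[CH2:1][CH2:4][CH2:6][CH2:5][CH2:3]2)C(=O)N1Cc1ccc(-c2ccccc2-c2nnn[nH]2)cc1`. I start at the far end, at the tetrazole, with its ring hydrogen on nitrogen. The tetrazole carbon is bonded to a phenyl ring, and the neighbouring carbon of that phenyl ring is bonded to a second phenyl ring. Opposite that link, the second phenyl ring carries a methylene, and the methylene runs to the amide nitrogen of a heterocycle. Going round the heterocycle, I read the carbonyl, then C2, then an imine nitrogen, then an imine carbon with a butyl chain, and back to the amide nitrogen. C2 is the stereocentre: it holds the carbonyl carbon, the imine nitrogen, a methyl group and C7. C7 opens the cyclohexane ring, which runs C7-C3-C5-C6-C4-C1 and closes from C1 back onto C7.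

No bond forms or breaks: this is a cyclohexane ring moving out of its chair. Everything from C2 outward rides along as a substituent on C7, and the ring carbons are the atoms to watch. A neural network potential named OrbMol v2 gave the energies and geometries. The drawing leaves some things open. Does C2 sit axial or equatorial on the ring at the start? What shape does the ring take at each end of the step? How puckered is it at the top of the climb? How tall is the barrier, and where does the second minimum lie?

C2 on C7 is equatorial in the starting chair. Besides C2, C7 carries only a hydrogen, and the other ring carbons are all methylenes. The two minima are a chair and a twist-boat. At the saddle point the total pucker of the ring comes to 0.59 Å; it is 0.57 Å in the chair and 0.78 Å in the twist-boat.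

Now the energies. Barriers start from the starting minimum, in gas-phase electronic energy, where nothing else is named. The step takes a barrier of 10.0 kcal/mol in electronic energy, and the thermal figure is a free energy barrier of 10.6 kcal/mol at 298 K (low modes after Grimme). The path began from one initial conformer. The second minimum sits 5.4 kcal/mol above the first in electronic energy. The potential aims to copy ωB97M-V with def2-TZVPD. The free energy of the step at 298 K comes to 5.5 kcal/mol. The twist-boat faces a barrier of 4.6 kcal/mol in electronic energy for the way back. The inverted chair lies beyond this step and was left out.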